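Which bonds have to be made and broken in `c1c(c(c([C@H]2[C@@H](NC(=O)N(C[CH:2]=[CH2:4])c3nncc(Cl)[c:1]3)C2)c(c1)Cl)F)OCC>>c1(c(F)c(OCC)ccc1Cl)[C@H]1[C@@H](NC(=O)N2c3nncc([c:1]3[C@@H:2]([CH2:4])C2)Cl)C1`? C2-C1 has to be made. No drawn bond has to break, and C4-C2 turns into a single bond. What sits on these atoms? C1 carries the radical in the reactant. One neighbour of C1 bears a chlorine, and the other bears the urea nitrogen. That nitrogen also carries the allyl group, in which C2 is the inner alkene carbon and C4 the terminal methylene. The ring bearing the radical is six-membered, with two adjacent nitrogens. In the product, C4 carries the radical. The drawing shows a closure of a five-membered ring by an aryl radical on an allyl group.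

A drawing gives no lengths, so what has to be known? How close are C2 and C1 at the transition state, and has C4-C2 stretched there at all? A reference comes from the reactant, where the calculation shows C4-C2 measuring 1.33 Å at the path's reactant end. The saddle point shows C2-C1 of length 2.39 Å at the transition state, with C4-C2 measuring 1.34 Å at the saddle. For comparison, the product has a C2-C1 separation of 1.51 Å at the product end, alongside C4-C2 at 1.49 Å at the product end.

These lengths say nothing about energy, and two questions remain: how high is the barrier, and where does the step finish? For the energies, gas-phase free energy (low modes treated after Grimme, at 298 K and 1 atm) is meant, measured from the reactant-side minimum. The neural network potential OrbMol v2 provided the structures and energies. The ring closure costs a 1.6 kcal/mol barrier. On the product side, the step comes out with a -35.4 kcal/mol reaction energy, from start to end of the path. The path began from a single starting conformer. The potential mimics ωB97M-V in def2-TZVPD.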